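Take your pencil and look at what sits on the reacting atoms in this reaction as drawn: `CC(C)(C)[C:6](C(=[OH+])/[CH:2]=[CH:5]/Cl)=[CH2:1]>>CC(C)(C)[C+:6]1C(O)=[CH:2][C@@H:5](Cl)[CH2:1]1`. What do you find on C6? It carries a tert-butyl group, it is double-bonded to C1, and its third neighbour is a carbon that holds the oxygen. C1 is a plain methylene end, with two hydrogens on it. The oxygen-bearing carbon has no label, yet it stands in the middle of the chain: its oxygen is double-bonded to it, carries one hydrogen and bears the positive charge as drawn. On the other side of that carbon lies C2, which has one hydrogen and is double-bonded to C5. And C5? It holds one hydrogen and a chlorine atom, at the other end of the chain. Read along the backbone, then, you pass C1, C6, the oxygen-bearing carbon, C2 and C5, with the tert-butyl group on C6 and the chlorine on C5.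

The step drawn here, read from left to right, is a Nazarov cyclisation.

What changes between the two drawings? The two ends of the chain meet: C1-C5 forms, and it is the one new bond of the step. C1-C6 drops to a single bond. C2-C5 drops to a single bond. No bond breaks outright. And what does the product `CC(C)(C)[C+:6]1[CH2:1][C@H:5](Cl)[CH:2]=C1O` look like? It holds a five-membered carbon ring. Walk round it and you meet C6, which keeps its tert-butyl group and now bears the positive charge as drawn. Next to C6 stands the oxygen-bearing carbon, whose oxygen is drawn as a hydroxy group, and this carbon is double-bonded to C2. C5 keeps its hydrogen and its chlorine atom, and it is a stereocentre in the product, bonded to C2 and to C1. C1 is a methylene group between C5 and C6. Where on the path, then, does the saddle point lie, how far has C1-C5 come there, and where does this step stand among the steps of its class?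

At B3LYP-D3(BJ)/def2-SVP in the gas phase: electronic energies, counted from the minimum at the reactant end of the path; a bond's progress is the share made of its change in Wiberg bond order between the path's two ends. 13.9 kcal/mol is the barrier, -7.6 kcal/mol the reaction energy. The saddle point in numbers: C1-C5 2.12 Å (bond order 0.42). The 48 steps of its class, computed alike, have a median of 43% for how far the forming bond has come at the saddle point, and eight of ten lie between 32% and 51%; here it is 40%: this step lies inside that span. Of these steps the half with a reaction energy of -4.2 kcal/mol or under has its saddle points at a median of 36%, the other half at 48%: in this class the bonds have come less far at the saddle points of the steps with the lower reaction energies; this step is of the half with the lower reaction energies. Taken class by class, 116 classes computed alike: the classes' saddle points lie at a median of 27% in the third with the most downhill median reaction energies (-107.7 kcal/mol to -31.9 kcal/mol), 40% in the middle third, 51% in the third at the uphill end (-6.0 kcal/mol to +37.8 kcal/mol); this step's class, at -4.2 kcal/mol, belongs to the last third; for related steps textbooks know this direction, the more downhill the earlier the saddle point, as the Hammond postulate. Eight of ten or more of the steps of this step's class keep within 11 points of its median; allow for as much on a next step of the class; less far the lower that next step's reaction energy.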